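What sits on the reacting atoms of `[CH3:4][OH:3].C/[N:9]=[CH:5]/CCc1ccccc1>>[CH2:4]=[O:3].C[NH:9][CH2:5]CCc1ccccc1`?

As drawn, from left to right, this step is an uncatalysed transfer of two hydrogens from an alcohol to an imine.

The alcohol is methanol. Its C4 carries three hydrogens, H4 among them, and is bonded to O3, which carries H3. In the imine, C5 and N9 share a double bond. N9 bears a methyl group and no hydrogen. C5 bears one hydrogen and a chain of two methylene carbons that ends in a phenyl group.

Which hydrogens change partners? H4 passes from C4 to C5: H4-C4 breaks and H4-C5 forms. H3 passes from O3 to N9: O3-H3 breaks and H3-N9 forms.

What becomes of the bonds between the heavier atoms? C4-O3 rises to a double bond, and the alcohol becomes formaldehyde. C5-N9 drops to a single bond, and the imine becomes an amine. In that amine, C5 carries two hydrogens, and N9 carries the former H3, the methyl group and C5.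

Barriers are told in electronic energy, at B3LYP-D3(BJ)/def2-SVP; as its zero a barrier has the separated molecules; no structure was relaxed in a solvent model: each such model acts on the gas-phase geometries as they are. In the gas phase this step's barrier is 18.4 kcal/mol; in a conductor-like polarizable continuum model of toluene it is 19.0 kcal/mol, a shift of +0.6 kcal/mol with the change of medium. With 167 steps of this class counted, the barrier shifts by a median of +0.8 kcal/mol, in eight of ten steps by +0.4 kcal/mol to +1.1 kcal/mol; this step belongs to those counted and lies within that span. As for a further step of this class, add 0.8 kcal/mol to the value in the gas phase, and the result estimates that step's barrier in the conductor-like model of toluene; the margin that goes with the estimate is 0.4 kcal/mol, the span's greatest distance from the median; the margin tells how well the one medium's barrier can stand in for the other's, nothing on the continuum model's accuracy. For the step at hand, 18.4 kcal/mol plus 0.8 kcal/mol gives 19.2 kcal/mol; in the conductor-like model of toluene the calculation finds 19.0 kcal/mol, and that leaves 0.2 kcal/mol, inside the margin; with nothing added the gap would be 0.6 kcal/mol. With the geometries unchanged, a better level, ωB97M-V/def2-TZVP, gives this step a gas-phase barrier of 28.8 kcal/mol.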